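`CO[c:5]1[cH:1][cH:2]c(=O)o[cH:6]1.CO[C:9]#[C:4]C`

C2-C9 and C6-C4 are the bonds on our board today, in `CO[c:5]1[cH:1][cH:2]c(=O)o[cH:6]1.CO[C:9]#[C:4]C>>CO[C:5]1=[CH:1][C@@H:2]2C(=O)O[C@H:6]1[C:4](C)=[C:9]2OC`: both form, joining the two ends of the triple bond, C9 and C4, to C2 and C6 of the six-membered ring. In the product, C9-C4 is drawn double, and C1-C5 is drawn double as well.

Now we keep the ring partner `CO[c:5]1[cH:1][cH:2]c(=O)o[cH:6]1` as it is and change one group. In the methoxy member the other partner is `C[C:4]#[C:9]OC`; in the trifluoromethyl member it is `C[C:4]#[C:9]C(F)(F)F`. Both partners carry a methyl group on C4. The group we vary stands on C9, an atom that gains a bond in this step, the new one to C2.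

That leaves us some questions to write up. How high is the barrier in each member? Does the change on C9 touch C2-C9 alone at the transition state, or C6-C4 as well? Where does each member end?

A word on the energies: energies are given in electronic energy at ωB97M-V/def2-TZVP//B3LYP-D3(BJ)/def2-SVP in the gas phase, unless something else is named, and a barrier is counted from the separated molecules. Now the barrier, for our swap of the group on C9: going from the methoxy member to the trifluoromethyl member lowers the barrier in electronic energy above the separated molecules at ωB97M-V/def2-TZVP//B3LYP-D3(BJ)/def2-SVP in the gas phase by 2.2 kcal/mol, from 22.4 kcal/mol to 20.2 kcal/mol.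

Next, we look at the two saddle points, and for anything on how far a bond has come, bond orders are Wiberg bond orders in the IAO basis, at B3LYP-D3(BJ)/def2-SVP. Where on the path do they stand? The transition state is early in both members.

We start at C2-C9, the bond that ends on the atom carrying the varied group, and we hold C6-C4 beside it, one member at a time: C2-C9 at the transition state of the methoxy member, 2.36 Å, is longer than C6-C4, 2.22 Å. Then the other member: C2-C9 at the transition state of the trifluoromethyl member, 2.33 Å, is longer than C6-C4, 2.24 Å. Now we set the two members side by side, distances and bond-order shares alike: the two members are about the same in the C2-C9 distance, the C6-C4 distance, the share of its change in bond order that C2-C9 has made and the share of its change in bond order that C6-C4 has made, all at the transition state.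

Where does each member end, once C2-C9 and C6-C4 stand complete? The reaction energy in electronic energy between the separate, relaxed molecules of the two sides at ωB97M-V/def2-TZVP//B3LYP-D3(BJ)/def2-SVP in the gas phase for the methoxy member, -51.7 kcal/mol, is lower than that for the trifluoromethyl member, -47.8 kcal/mol.

We close with the two barriers once more: the barrier in electronic energy above the separated molecules at B3LYP-D3(BJ)/def2-SVP in the gas phase for the methoxy member, 18.3 kcal/mol, is higher than that for the trifluoromethyl member, 15.7 kcal/mol.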